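A: In `COC(=O)Oc1ccc[c:6]([C:7](=O)[N:5]=[N+:1]=[N-:9])c1>>COC(=O)Oc1ccc[c:6]([N:5]=[C:7]=O)c1.[N:1]#[N:9]`, C6-N5 forms, while C6-C7 and N5-N1 break. C7-N5 rises to a double bond, and N1-N9 rises to a triple bond.

B: Where do those atoms sit at the start?

A: The ring carbon C6 carries C7, the carbonyl carbon, and C7 carries the chain N5, N1, N9. In the product C6 carries N5, N5 carries C7, and N1 and N9 stand apart as a nitrogen molecule. The carbonate group elsewhere on the ring changes no bond. As drawn, from left to right, this step is a Curtius rearrangement.

B: How high does the saddle point stand, from which starting point is that height counted, and what happens to the number when the method changes?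

A: One convention for what comes next: unless something else is named, an energy here is an electronic energy at ωB97M-V/def2-TZVP on geometries from B3LYP-D3(BJ)/def2-SVP in the gas phase, and a barrier is counted from the reactant at its lowest located minimum. The saddle point has a barrier of 31.9 kcal/mol in electronic energy above the reactant at its lowest located minimum at ωB97M-V/def2-TZVP//B3LYP-D3(BJ)/def2-SVP in the gas phase.

B: The path itself starts from a minimum at its reactant end. What does a count from there come to?

A: The path shows a barrier of 32.0 kcal/mol in electronic energy above the minimum at the reactant end of the path at ωB97M-V/def2-TZVP//B3LYP-D3(BJ)/def2-SVP in the gas phase.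

B: Now keep the geometries and change the method. What comes out?

A: The barrier in electronic energy above the reactant at its lowest located minimum in the gas phase, always with the saddle point and the minima on both sides as optimised at B3LYP-D3(BJ)/def2-SVP, comes to 41.2 kcal/mol at B3LYP-D3(BJ)/def2-SVP, 35.4 kcal/mol at B3LYP/6-31G(d), 34.7 kcal/mol at M06-2X/6-311+G(d,p), 43.5 kcal/mol at ωB97X-D/def2-SVP and 31.9 kcal/mol at ωB97M-V/def2-TZVP.

B: And each one against the method that made the geometries?

A: Take them one at a time. Set against B3LYP-D3(BJ)/def2-SVP, B3LYP/6-31G(d)//B3LYP-D3(BJ)/def2-SVP lowers the barrier, counted from the reactant at its lowest located minimum, by 5.8 kcal/mol, both in electronic energy in the gas phase. Next, set against B3LYP-D3(BJ)/def2-SVP, M06-2X/6-311+G(d,p)//B3LYP-D3(BJ)/def2-SVP lowers the barrier, counted from the reactant at its lowest located minimum, by 6.4 kcal/mol, both in electronic energy in the gas phase. Then, set against B3LYP-D3(BJ)/def2-SVP, ωB97X-D/def2-SVP//B3LYP-D3(BJ)/def2-SVP raises the barrier, counted from the reactant at its lowest located minimum, by 2.3 kcal/mol, both in electronic energy in the gas phase.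

B: What do the continuum models do to the barrier?

A: There are two models and two solvents, which makes four shifts. Going from the gas phase to a conductor-like polarizable continuum model of acetonitrile at B3LYP-D3(BJ)/def2-SVP, in electronic energy, lowers the barrier, counted from the reactant at its lowest located minimum, by 2.2 kcal/mol. Beside that, going from the gas phase to the SMD (solvation model based on density) continuum model of acetonitrile at B3LYP-D3(BJ)/def2-SVP, in electronic energy, lowers the barrier, counted from the reactant at its lowest located minimum, by 1.7 kcal/mol.

B: And the other solvent?

A: Going from the gas phase to a conductor-like polarizable continuum model of toluene at B3LYP-D3(BJ)/def2-SVP, in electronic energy, lowers the barrier, counted from the reactant at its lowest located minimum, by 1.2 kcal/mol. Beside that, going from the gas phase to the SMD (solvation model based on density) continuum model of toluene at B3LYP-D3(BJ)/def2-SVP, in electronic energy, moves the barrier, counted from the reactant at its lowest located minimum, by 0.6 kcal/mol, which counts as about the same.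

B: Where does the step lead?

A: The step has a reaction energy in electronic energy between the minima at the two ends of the path at ωB97M-V/def2-TZVP//B3LYP-D3(BJ)/def2-SVP in the gas phase that comes to -54.7 kcal/mol. The step shows a reaction energy in electronic energy between the minima at the two ends of the path at B3LYP-D3(BJ)/def2-SVP in the gas phase that comes to -46.3 kcal/mol.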